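In `[O:4]=[C:3]1[CH:1]=[CH:2]CCC1` a six-membered ring carries the carbonyl group at C3, with O4 as its oxygen. C3 is bonded to C1, and C1 is double-bonded to C2, which has a ring methylene as its other neighbour. In `C=C[O-:8]` the formal negative charge stands on O8, and O8 sits on a vinyl group. The reaction as drawn is `C=C[O-:8].C1C[C:3](=[O:4])[CH:1]=[CH:2]C1>>C=C[O:8][C@@H:2]1CCC[C:3]([O-:4])=[CH:1]1`.

As drawn, from left to right, this step is a conjugate addition to an unsaturated carbonyl compound.

The new bond is O8-C2. C2-C1 drops to a single bond, C1-C3 rises to a double bond, and C3-O4 drops to a single bond, with the formal negative charge ending on O4.

The forecaster reasoned that the charge of the anion should sit mainly on oxygen. It thought that the spread of this charge should make O8 a weaker nucleophile. It also argued that the medium should solvate the charge on both sides and dampen the electrostatic help to the anion. The cost of attack was expected to lie in localising charge on oxygen and pyramidalising C2. For the overall balance, the forecaster judged the trade of a carbon-carbon pi bond for a carbon-oxygen single bond to be favourable. It thought the product anion about as delocalised as the starting one. Against that, the forecaster expected a price from the new ring shape and from the conjugation of the starting anion. It concluded that the addition should lie below the separated molecules, with no strong release of energy.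

The setting, unless another is named: electronic energy, ωB97M-V/def2-TZVP//B3LYP-D3(BJ)/ma-def2-SVP (with p functions on hydrogen), a conductor-like polarizable continuum model of dimethyl sulfoxide, with a barrier measured from the separated molecules; the geometries were optimised in that medium too.

For the saddle point of this step, the calculation finds a barrier of 3.8 kcal/mol above the separated molecules, in electronic energy at ωB97M-V/def2-TZVP//B3LYP-D3(BJ)/ma-def2-SVP (with p functions on hydrogen) in a conductor-like polarizable continuum model of dimethyl sulfoxide. The blind forecast of 11.0 kcal/mol for the barrier in electronic energy above the separated molecules at ωB97M-V/def2-TZVP//B3LYP-D3(BJ)/ma-def2-SVP (with p functions on hydrogen) in a conductor-like polarizable continuum model of dimethyl sulfoxide proved 7.2 kcal/mol too high.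

The same saddle point carries other numbers once nuclear motion enters. The vibrational ground state brings a barrier of 5.4 kcal/mol above the separated molecules, in electronic energy with zero-point energy at ωB97M-V/def2-TZVP//B3LYP-D3(BJ)/ma-def2-SVP (with p functions on hydrogen) in a conductor-like polarizable continuum model of dimethyl sulfoxide. Thermal terms then bring a barrier of 4.9 kcal/mol above the separated molecules, in enthalpy at ωB97M-V/def2-TZVP//B3LYP-D3(BJ)/ma-def2-SVP (with p functions on hydrogen) in a conductor-like polarizable continuum model of dimethyl sulfoxide.

The free energy of activation is the difference in Gibbs free energy between the saddle point and the starting state, the quantity that enters a rate expression. Its first value here is a barrier of 17.2 kcal/mol above the separated molecules, in free energy (harmonic, 1 atm) at ωB97M-V/def2-TZVP//B3LYP-D3(BJ)/ma-def2-SVP (with p functions on hydrogen) in a conductor-like polarizable continuum model of dimethyl sulfoxide. A different handling of the soft vibrations gives a barrier of 17.7 kcal/mol above the separated molecules, in free energy (low modes after Grimme, 1 atm) at ωB97M-V/def2-TZVP//B3LYP-D3(BJ)/ma-def2-SVP (with p functions on hydrogen) in a conductor-like polarizable continuum model of dimethyl sulfoxide. A change of standard state gives a barrier of 15.3 kcal/mol above the separated molecules, in free energy (harmonic, 1 M) at ωB97M-V/def2-TZVP//B3LYP-D3(BJ)/ma-def2-SVP (with p functions on hydrogen) in a conductor-like polarizable continuum model of dimethyl sulfoxide. Both changes at once give a barrier of 15.8 kcal/mol above the separated molecules, in free energy (low modes after Grimme, 1 M) at ωB97M-V/def2-TZVP//B3LYP-D3(BJ)/ma-def2-SVP (with p functions on hydrogen) in a conductor-like polarizable continuum model of dimethyl sulfoxide.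

Where does the count begin? The two partners also form a complex at the reactant end of the path, and that minimum is a starting point of its own. Counted from there, the calculation has a barrier of 6.7 kcal/mol above the complex of the two partners, in electronic energy at ωB97M-V/def2-TZVP//B3LYP-D3(BJ)/ma-def2-SVP (with p functions on hydrogen) in a conductor-like polarizable continuum model of dimethyl sulfoxide. The corresponding free-energy figure is a barrier of 11.6 kcal/mol above the complex of the two partners, in free energy (harmonic, 1 atm) at ωB97M-V/def2-TZVP//B3LYP-D3(BJ)/ma-def2-SVP (with p functions on hydrogen) in a conductor-like polarizable continuum model of dimethyl sulfoxide. With the soft vibrations handled differently, the figure is a barrier of 9.8 kcal/mol above the complex of the two partners, in free energy (low modes after Grimme, 1 atm) at ωB97M-V/def2-TZVP//B3LYP-D3(BJ)/ma-def2-SVP (with p functions on hydrogen) in a conductor-like polarizable continuum model of dimethyl sulfoxide.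

The distance between the two zeros can also be stated for the method that supplied the geometries. Counted from the complex of the two partners the barrier in electronic energy at B3LYP-D3(BJ)/ma-def2-SVP (with p functions on hydrogen) in a conductor-like polarizable continuum model of dimethyl sulfoxide is 2.4 kcal/mol higher than counted from the separated molecules. The depth of the complex is no sharp number here: in a double-zeta basis close partners borrow each other's basis functions, and that lowers both the complex and the transition state by a few kcal/mol against the separated molecules.

The step has a reaction energy of 4.3 kcal/mol between the minima at the two ends of the path, in electronic energy at B3LYP-D3(BJ)/ma-def2-SVP (with p functions on hydrogen) in a conductor-like polarizable continuum model of dimethyl sulfoxide. The path ends with a reaction energy of 2.1 kcal/mol between the minima at the two ends of the path, in electronic energy at ωB97M-V/def2-TZVP//B3LYP-D3(BJ)/ma-def2-SVP (with p functions on hydrogen) in a conductor-like polarizable continuum model of dimethyl sulfoxide. The two sides show a reaction energy of -1.8 kcal/mol between the separate, relaxed molecules of the two sides, in electronic energy at ωB97M-V/def2-TZVP//B3LYP-D3(BJ)/ma-def2-SVP (with p functions on hydrogen) in a conductor-like polarizable continuum model of dimethyl sulfoxide. The blind forecast of -4.0 kcal/mol for the reaction energy in electronic energy between the separate, relaxed molecules of the two sides at ωB97M-V/def2-TZVP//B3LYP-D3(BJ)/ma-def2-SVP (with p functions on hydrogen) in a conductor-like polarizable continuum model of dimethyl sulfoxide proved 2.2 kcal/mol too low.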